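Student: How high is the barrier of this step, and what does "the barrier" mean when one saddle point carries several numbers?

Tutor: Begin with the bonds in the drawn reaction, `CC(=O)N(C)[C:8]1=[C:7](C#N)[C:9](=[O:4])[C:1](=[O:6])[O:2]1>>CC(=O)N(C)[C:8]([C:7](C#N)=[C:9]=[O:4])=[O:2].[C-:1]#[O+:6]`: O2-C1 and C1-C9 have to break, and no new bond forms between atoms that were apart. As drawn, from left to right, this step is a loss of carbon monoxide from a furan-2,3-dione to an alpha-oxoketene.

Read the structures slowly. The ring has five atoms: C8, C7, C9, C1 and O2. C1 leaves it, taking O6 along as carbon monoxide. In what remains, O2-C8 rises to a double bond, C9-C7 rises to a double bond, and C7-C8 drops to a single bond; in the carbon monoxide, C1-O6 rises to a triple bond. The cyano group stays on C7 and the amide nitrogen stays on C8.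

That gives us the questions. How high is the saddle point between these structures? From where is its height counted? What happens to the number when the method changes? And what happens when the molecule is no longer in vacuum?

For the numbers, unless the sentence names something else, read every energy as electronic energy at ωB97M-V/def2-TZVP on geometries from B3LYP-D3(BJ)/def2-SVP in the gas phase and every barrier as measured from the reactant at its lowest located minimum. The calculation finds a barrier of 24.3 kcal/mol at ωB97M-V/def2-TZVP//B3LYP-D3(BJ)/def2-SVP in the gas phase, in electronic energy, above the reactant at its lowest located minimum.

Now the starting point: what does the path itself offer? In the calculation, the step has a barrier of 24.3 kcal/mol at ωB97M-V/def2-TZVP//B3LYP-D3(BJ)/def2-SVP in the gas phase, in electronic energy, above the minimum at the reactant end of the path.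

Next, hold the structures fixed and change the method. Keeping the structures of the saddle point and of the minima on both sides as B3LYP-D3(BJ)/def2-SVP gave them, the barrier in electronic energy above the reactant at its lowest located minimum in the gas phase is 27.2 kcal/mol at B3LYP-D3(BJ)/def2-SVP, 24.3 kcal/mol at M06-2X/6-311+G(d,p), 25.5 kcal/mol at M06-2X/def2-TZVP, 30.9 kcal/mol at ωB97X-D/def2-SVP and 24.3 kcal/mol at ωB97M-V/def2-TZVP.

Each method can also be read as a shift against the one that produced the geometries. Take the first shift: set against B3LYP-D3(BJ)/def2-SVP, M06-2X/6-311+G(d,p)//B3LYP-D3(BJ)/def2-SVP lowers the barrier, counted from the reactant at its lowest located minimum, by 2.9 kcal/mol; both barriers are in electronic energy in the gas phase. For the second, set against B3LYP-D3(BJ)/def2-SVP, M06-2X/def2-TZVP//B3LYP-D3(BJ)/def2-SVP lowers the barrier, counted from the reactant at its lowest located minimum, by 1.7 kcal/mol; both barriers are in electronic energy in the gas phase. And for the third, set against B3LYP-D3(BJ)/def2-SVP, ωB97X-D/def2-SVP//B3LYP-D3(BJ)/def2-SVP raises the barrier, counted from the reactant at its lowest located minimum, by 3.7 kcal/mol; both barriers are in electronic energy in the gas phase.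

Last come the surroundings of the molecule, with two continuum models for each of two solvents. Taking the first solvent, at B3LYP-D3(BJ)/def2-SVP, in electronic energy, a conductor-like polarizable continuum model of toluene in place of the gas phase raises the barrier, counted from the reactant at its lowest located minimum, by 2.2 kcal/mol. With its second model, at B3LYP-D3(BJ)/def2-SVP, in electronic energy, the SMD (solvation model based on density) continuum model of toluene in place of the gas phase raises the barrier, counted from the reactant at its lowest located minimum, by 3.3 kcal/mol. Turning to the other solvent, at B3LYP-D3(BJ)/def2-SVP, in electronic energy, a conductor-like polarizable continuum model of acetonitrile in place of the gas phase raises the barrier, counted from the reactant at its lowest located minimum, by 4.2 kcal/mol. And with its second model, at B3LYP-D3(BJ)/def2-SVP, in electronic energy, the SMD (solvation model based on density) continuum model of acetonitrile in place of the gas phase raises the barrier, counted from the reactant at its lowest located minimum, by 5.7 kcal/mol.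

Where does the step lead? It ends at `CC(=O)N(C)C(=O)C(=C=O)C#N` and `[C-]#[O+]`. The step has a 17.9 kcal/mol reaction energy at B3LYP-D3(BJ)/def2-SVP in the gas phase, in electronic energy, between the minima at the two ends of the path. It also has a 9.7 kcal/mol reaction energy at ωB97M-V/def2-TZVP//B3LYP-D3(BJ)/def2-SVP in the gas phase, in electronic energy, between the minima at the two ends of the path.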